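The structure is `FC(F)(F)Oc1ccc(-c2c[nH]c([CH2:7][C@:6]3([NH2:4])[CH2:2][CH2:8][CH2:1][O:5][CH2:3]3)n2)cc1`. Start at the far end, where a trifluoromethoxy group sits on a benzene ring, and the para position of that ring carries an imidazole ring. The imidazole carbon between the two nitrogens bears the methylene C7, and the bond C7-C6 leads to a quaternary carbon that also carries the amine N4. No bond forms or breaks along the path, and the start and end are drawn alike. C6 belongs to the saturated ring C6, C3, O5, C1, C8, C2, whose sole heteroatom is O5, and this ring is the moving part. The motion is a tetrahydropyran ring moving out of its chair. N4 on C6 is equatorial and C7 on C6 is axial in the starting chair. The path starts from this chair, which need not be the lower one. A neural network potential named OrbMol v2 produced both geometries and energies.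

The forecaster took cyclohexane as the baseline, reasoning that the ring oxygen shortened two bonds and removed an axial hydrogen while easing the torsions around O5 a little. It judged the starting chair only lightly strained, because C7 met just the lone pairs of O5 and one hydrogen on C8, which left little strain for the twist-boat to release. Still, it granted the quaternary C6 some gain from twisting, as the geminal pair could splay and avoid eclipsing with C2 and C3. It reasoned that passing the barrier required near-eclipsing, which cost a little extra if the flattening fell on the bonds beside C6 and less if it fell on the O5 side. It supposed that a contact between N4 and the imidazole nitrogen next to C7 survived largely intact, the side arm being flexible enough to follow the ring, and it dismissed the aryl and trifluoromethoxy end as too remote to matter. Overall it forecast a barrier near the parent ring's value and a twist-boat gap a little under the usual one.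

Energies are gas-phase electronic energy, measured from the first minimum. The calculation returns an 11.9 kcal/mol barrier. The barrier comes from a single starting conformer. For the barrier the forecast was 10.0 kcal/mol, 1.9 kcal/mol too low. The potential was trained to match ωB97M-V/def2-TZVPD. From the chair the ring goes over to a twist-boat. The ring's puckering amplitude moves from 0.56 Å through 0.55 Å at the saddle point to 0.78 Å. Counted from the start, the final form is 4.3 kcal/mol higher. The twist-boat sits behind a barrier of 7.6 kcal/mol for the way back. For the end minus the start the forecast came to 5.0 kcal/mol, 0.7 kcal/mol too high. The other chair lies beyond this step and was left out.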